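`C[N:5]1[CH2:4][C@:7](C)(c2cccc(C#N)c2)[C:1]1=O`

The bonds to break are C7-C1 and C4-N5, and the reaction as drawn is `C[N:5]1[CH2:4][C@:7](C)(c2cccc(C#N)c2)[C:1]1=O>>C[N:5]=[C:1]=O.C[C:7](c1cccc(C#N)c1)=[CH2:4]`. The reactant is a four-membered ring with a carbonyl group on it. C1 carries that oxygen, and N5 carries a methyl group. C7 carries a methyl group and a benzene ring with a cyano group, and C4 is the methylene carbon of the ring. On the product side, C7-C4 rises to a double bond in the alkene and N5-C1 rises to a double bond in the isocyanate. The step drawn here, read from left to right, is a [2+2] cycloreversion of a beta-lactam to an alkene and an isocyanate.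

As a synthetic chemist I read a barrier the way I read a yield: with its conditions beside it. The saddle point and the minima on both sides were optimised at B3LYP-D3(BJ)/def2-SVP. Every other level here is a single point on those same structures. How high is the barrier at the level of the structures themselves? What does each of the other levels give for this saddle point? And how far does each one stand from the level of the structures?

The level is B3LYP-D3(BJ)/def2-SVP in the gas phase, the energies are given in electronic energy and a barrier is counted from the reactant at its lowest located minimum, unless something else is named. The calculation starts with a 57.1 kcal/mol barrier above the reactant at its lowest located minimum, in electronic energy at B3LYP-D3(BJ)/def2-SVP in the gas phase. Changing the basis set on the same structures brings a 55.2 kcal/mol barrier above the reactant at its lowest located minimum, in electronic energy at B3LYP-D3(BJ)/6-31G(d)//B3LYP-D3(BJ)/def2-SVP in the gas phase. The next pair of levels opens with a 63.8 kcal/mol barrier above the reactant at its lowest located minimum, in electronic energy at PBE0-D3(BJ)/def2-SVP//B3LYP-D3(BJ)/def2-SVP in the gas phase. Its partner, with the other basis set, comes out at a 59.1 kcal/mol barrier above the reactant at its lowest located minimum, in electronic energy at PBE0-D3(BJ)/def2-TZVP//B3LYP-D3(BJ)/def2-SVP in the gas phase. The last pair opens with a 66.8 kcal/mol barrier above the reactant at its lowest located minimum, in electronic energy at ωB97X-D/def2-SVP//B3LYP-D3(BJ)/def2-SVP in the gas phase. Its partner closes the list of barriers with a 61.9 kcal/mol barrier above the reactant at its lowest located minimum, in electronic energy at ωB97X-D/def2-TZVP//B3LYP-D3(BJ)/def2-SVP in the gas phase.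

Now the price of the whole step, from the ring to the alkene and the isocyanate apart. The level of the structures gives a 17.1 kcal/mol reaction energy between the separate, relaxed molecules of the two sides, in electronic energy at B3LYP-D3(BJ)/def2-SVP in the gas phase. Its partner gives a 17.2 kcal/mol reaction energy between the separate, relaxed molecules of the two sides, in electronic energy at B3LYP-D3(BJ)/6-31G(d)//B3LYP-D3(BJ)/def2-SVP in the gas phase. In the next pair, the entries are a 25.8 kcal/mol reaction energy between the separate, relaxed molecules of the two sides, in electronic energy at PBE0-D3(BJ)/def2-SVP//B3LYP-D3(BJ)/def2-SVP in the gas phase, and then a 19.6 kcal/mol reaction energy between the separate, relaxed molecules of the two sides, in electronic energy at PBE0-D3(BJ)/def2-TZVP//B3LYP-D3(BJ)/def2-SVP in the gas phase. The last pair has a 23.8 kcal/mol reaction energy between the separate, relaxed molecules of the two sides, in electronic energy at ωB97X-D/def2-SVP//B3LYP-D3(BJ)/def2-SVP in the gas phase, and then a 16.9 kcal/mol reaction energy between the separate, relaxed molecules of the two sides, in electronic energy at ωB97X-D/def2-TZVP//B3LYP-D3(BJ)/def2-SVP in the gas phase.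

Back to the barrier, with each level set against the level of the structures, in the same order as before. The change of basis set comes to this: going from B3LYP-D3(BJ)/def2-SVP to B3LYP-D3(BJ)/6-31G(d)//B3LYP-D3(BJ)/def2-SVP, in electronic energy in the gas phase, lowers the barrier, counted from the reactant at its lowest located minimum, by 1.9 kcal/mol. For the next pair, going from B3LYP-D3(BJ)/def2-SVP to PBE0-D3(BJ)/def2-SVP//B3LYP-D3(BJ)/def2-SVP, in electronic energy in the gas phase, raises the barrier, counted from the reactant at its lowest located minimum, by 6.7 kcal/mol. Its partner stands as follows: going from B3LYP-D3(BJ)/def2-SVP to PBE0-D3(BJ)/def2-TZVP//B3LYP-D3(BJ)/def2-SVP, in electronic energy in the gas phase, raises the barrier, counted from the reactant at its lowest located minimum, by 2.0 kcal/mol. In the last pair, going from B3LYP-D3(BJ)/def2-SVP to ωB97X-D/def2-SVP//B3LYP-D3(BJ)/def2-SVP, in electronic energy in the gas phase, raises the barrier, counted from the reactant at its lowest located minimum, by 9.7 kcal/mol. To finish the list, going from B3LYP-D3(BJ)/def2-SVP to ωB97X-D/def2-TZVP//B3LYP-D3(BJ)/def2-SVP, in electronic energy in the gas phase, raises the barrier, counted from the reactant at its lowest located minimum, by 4.8 kcal/mol.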